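I start from the drawing, `N#[C:5][N:6]([N:4]=[NH2+])[CH-:3]N`. N6 sits at the centre and carries three groups. The cyano group hangs on it through C5. C3 stands next to it, with a formal negative charge and an amino group. N4 also stands on N6, and it is double-bonded to a terminal nitrogen with a formal positive charge. I note a plus and a minus in one molecule. N6 has two neighbours besides C5, and each of them can receive that carbon. That is the fork.

I write down path 1 as `N#[C:5][N:6]([N:4]=[NH2+])[CH-:3]N>>N#[C:5][CH:3](N)/[N:6]=[N:4]/N`. C3-C5 forms and N6-C5 breaks. N6-N4 rises to a double bond and the bond from N4 to the terminal nitrogen drops to a single bond, which gives `N#CC(N)/N=N/N`.

I write down path 2 as `N#[C:5][N:6]([N:4]=[NH2+])[CH-:3]N>>N#[C:5][N:4](N)/[N:6]=[CH:3]\N`. N4-C5 forms and N6-C5 breaks. C3-N6 rises to a double bond and the bond from N4 to the terminal nitrogen drops to a single bond, which gives `N#CN(N)/N=C\N`.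

The same bond breaks on both paths. The paths differ in the atom that takes C5. Which atom takes it more readily? I bring in the forecaster here. The forecaster reasoned that the carbanion at C3 would reach over to the electrophilic cyano carbon. It thought that the electrons would then flow in the natural direction. The forecaster mistakenly reasoned that N4 would carry part of the positive charge and would have no free lone pair of comparable energy, but the reactant as drawn is a resonance form of an azomethine imine, and N4 is its electron-rich, nucleophilic end. The forecaster expected that the shift to C3 would have the lower barrier. It also guessed a definite gap between the two barriers.

Now I need energies. Unless something else is named, an energy here is an electronic energy at ωB97M-V/def2-TZVP on geometries from B3LYP-D3(BJ)/def2-SVP in the gas phase, and a barrier is counted from the minimum at the reactant end of the path. The blind forecast that path 1 would have the lower barrier holds: the barrier in electronic energy above the minimum at the reactant end of the path at ωB97M-V/def2-TZVP//B3LYP-D3(BJ)/def2-SVP in the gas phase on path 1, 30.6 kcal/mol, is lower than that on path 2, 33.6 kcal/mol. Now for the size of the gap: the blind forecast of 10.0 kcal/mol for the gap by which path 1 would lie below the other, both barriers taken in electronic energy above the minimum at the reactant end of the path at ωB97M-V/def2-TZVP//B3LYP-D3(BJ)/def2-SVP in the gas phase, came out 7.0 kcal/mol too large. In the calculation, the barrier in electronic energy above the minimum at the reactant end of the path at ωB97M-V/def2-TZVP//B3LYP-D3(BJ)/def2-SVP in the gas phase of path 2 lies 3.0 kcal/mol above that of path 1. Path 1 is favoured over path 2, of the paths computed.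

Next I go to the saddle points. At the transition state of path 1 I count a ring of three of the four labelled atoms, and a bond that changes lies outside it. How far have the bonds come? Bond orders are Wiberg bond orders in the IAO basis and charges are IAO charges, at B3LYP-D3(BJ)/def2-SVP. C3-C5 stands at 36% of its change in bond order at the transition state of path 1, and N6-C5 stands at 26% of its change in bond order. On path 2, N4-C5 stands at 41% of its change in bond order at the transition state of path 2, and N6-C5 stands at 17% of its change in bond order. I set the shared bond side by side: the share of its change in bond order that N6-C5 has made at the transition state of path 2, 17%, is smaller than that at the transition state of path 1, 26%. The transition state is early in both paths.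

I turn to the carbon in transit. Path 1 has C5 with a charge of 0.09 e at the transition state of path 1, and path 2 has C5 with a charge of 0.20 e at the transition state of path 2. Then I take the atom it leaves. Path 1 has N6 with a charge of -0.05 e at the transition state of path 1, and path 2 has N6 with a charge of -0.09 e at the transition state of path 2.

Then I look at the product ends of both paths. The reaction energy in electronic energy between the minima at the two ends of the path at ωB97M-V/def2-TZVP//B3LYP-D3(BJ)/def2-SVP in the gas phase on path 2, -30.7 kcal/mol, is higher than that on path 1, -41.6 kcal/mol.

One more pair of barriers stays to be read. Path 1 has a 27.2 kcal/mol barrier in electronic energy above the minimum at the reactant end of the path at B3LYP-D3(BJ)/def2-SVP in the gas phase on path 1. Path 2 has a 34.4 kcal/mol barrier in electronic energy above the minimum at the reactant end of the path at B3LYP-D3(BJ)/def2-SVP in the gas phase on path 2.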